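`CC[O:11][c:4]1ccn[cH:7][c:10]1-[c:3]1[c:2]([Cl:1])nc[n:5]1-[c:8]1ccc(S(C)(=O)=O)c[cH:9]1`

Take a pyridine ring and an imidazole ring, joined by a single bond from pyridine carbon C10 to imidazole carbon C3. A phenyl ring sits on imidazole nitrogen N5, and it carries a methylsulfonyl group at its far end, opposite C8. The pyridine holds an ethyl ether at C4, through O11. Here is the drawing. `CC[O:11][c:4]1ccn[cH:7][c:10]1-[c:3]1[c:2]([Cl:1])nc[n:5]1-[c:8]1ccc(S(C)(=O)=O)c[cH:9]1` The moving part is the C10-C3 bond. What happens here is the passage of two linked aromatic rings through one plane. Around C10-C3, C2 bears a chlorine, N5 bears an aryl ring, C4 bears an ether oxygen and C7 bears a hydrogen. Both geometries and energies were computed with a neural network potential, OrbMol v2.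

The forecaster pictured the resting form with the rings strongly twisted but short of a right angle, held back by some conjugation between them and a weak offset stacking of the pyridine against the aryl ring on N5. In the flat form it saw a pair of contacts arising at once, O11 and its ethyl pressed against the ipso carbon C8, and H7 pressed against Cl1, and it judged the first the severe one. The aryl ring could turn edge-on, the forecaster reasoned, yet that made it thicker at the contact point, and the ethoxy group could swing its ethyl away while the oxygen itself stayed in the plane. It also noted that the imidazole ring splayed its substituents outward, which made the crowding milder than in a comparable biaryl built from larger rings. Angle opening at C10 and C3 and out-of-plane bending were to relieve still more of the strain, with the H7 to Cl1 contact adding a moderate cost. Overall it looked for a substantial barrier and a transition state visibly distorted rather than truly flat.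

Now to the calculation, beginning with the geometry along the path. At the saddle point C4 faces N5 and C7 faces C2. The angle between the two ring planes is about 55° in the form it leaves, 6° at the transition state and about 55° in the form it reaches. The guess for the twist at the start, 68°, lay about 13° too wide. Then come the contacts at the edges of the passage. Where C4 passes N5, the nearest approach is O11···C8 at 2.54 Å. Where C7 passes C2, the nearest approach is H7···Cl1 at 2.30 Å. The group joined through N5-C8 turns as well. At the saddle point C10-C3 stands at 1.49 Å; it is 1.47 Å in the form it leaves and 1.47 Å in the form it reaches. The dihedral angle C4-C10-C3-C2 is 179° at the saddle point.

Then comes the energy. Numbers mean gas-phase electronic energy, counted from the first minimum, save where noted. The path from the first minimum takes a climb of 15.6 kcal/mol in electronic energy to the saddle point. The path was followed from a single starting conformer. On the barrier in electronic energy the forecaster gave 20.0 kcal/mol, which is 4.4 kcal/mol too high. The calculation also gives 15.7 kcal/mol as the free energy of activation at 298 K (Grimme's treatment of low modes). The potential stands in for ωB97M-V in def2-TZVPD. The second minimum sits 1.3 kcal/mol above the first in electronic energy. In free energy at 298 K, the end minus the start is 0.6 kcal/mol. The profile also holds a barrier of 14.3 kcal/mol in electronic energy for the way back. Only this passage was computed, not the one that brings C4 past C2.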